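Which groups sit on or next to the reacting atoms in `Clc1ccc([N:4]=[N+:1]=[N-:3])cc1.Fc1cc(F)cc([C:6]#[N:9])c1>>Fc1cc(F)cc(-[c:6]2[n:4](-c3ccc(Cl)cc3)[n:1][n:3][n:9]2)c1`?

The step drawn here, read from left to right, is a 1,3-dipolar cycloaddition of an organic azide to a cyano group.

What does the azide bring? In `Clc1ccc([N:4]=[N+:1]=[N-:3])cc1` the nitrogen chain runs N4, N1, N3. N4 carries a benzene ring with a chlorine atom para to the chain. N1 bears the formal positive charge, and N3, the terminal atom, bears the formal negative charge and has no substituent.

What does the other partner bring? In `Fc1cc(F)cc([C:6]#[N:9])c1` the cyano group is C6 and N9, joined by a triple bond. C6 carries a benzene ring with fluorine atoms at both positions meta to C6. N9 is terminal and has no substituent.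

Which bonds are new? Two bonds form. N4-C6 forms between the aryl-bearing nitrogen of the azide and the cyano carbon. N3-N9 forms between the terminal nitrogen of the azide and the cyano nitrogen. C6-N9, triple in the reactant, is drawn as a double bond in the product.

What does the product hold that neither partner held? `Fc1cc(F)cc(-[c:6]2[n:9][n:3][n:1][n:4]2-c2ccc(Cl)cc2)c1` has a five-membered ring of one carbon and four nitrogens, closed through C6, N4, N1, N3 and N9. N4 now bears its chlorophenyl ring and C6 as well as N1. C6 bears its difluorophenyl ring and N4 as well as N9. The formal charges of the azide are gone.

Both barriers count from the separated molecules, at B3LYP-D3(BJ)/def2-SVP in the gas phase, with geometries and harmonic frequencies of that level; in this class two molecules meet at the saddle point.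

At absolute zero the vibrations still hold energy, the zero-point energy; its change up to the saddle point corrects the electronic barrier.

This step's barrier: 21.1 kcal/mol in electronic energy, 21.6 kcal/mol with zero-point energy; the correction is +0.5 kcal/mol.

In the 31 steps counted for this class the median correction is +0.9 kcal/mol, four in five from +0.7 kcal/mol to +1.1 kcal/mol; this step's correction lies under that range.

Adding 0.9 kcal/mol to the electronic barrier of each of these steps gave the one with zero-point energy to within 0.2 kcal/mol in at least four cases in five: the margin to keep.

This step's own sum, 22.0 kcal/mol, misses the computed 21.6 kcal/mol by 0.4 kcal/mol: outside the margin.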